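`COC[NH2+:5][BH3-:6].COC[N:2]=[CH2:3]`

Look at the left-hand side and ask what sits on the reacting atoms. Both nitrogens carry the same methoxymethyl group, N5 in one molecule and N2 in the other. What else is on N5? It holds B6, H5 and one further hydrogen, and it bears a formal plus charge. B6 bears a formal minus charge and holds H6 and two further hydrogens. And N2? It is joined by a double bond to C3, a methylene end.

Here is the step as drawn: `COC[NH2+:5][BH3-:6].COC[N:2]=[CH2:3]>>COC[NH:5][BH2:6].COC[NH:2][CH3:3]`. As drawn, from left to right, this step is a transfer of two hydrogens from an amine borane to an imine.

Now read the bonds off the two sides. The H5-N5 and B6-H6 bonds break. H5-N2 and H6-C3 form, and C3-N2 drops to a single bond.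

The saddle point and the minima on both sides of it were optimised at B3LYP-D3(BJ)/def2-SVP, and every other level here is a single point on those structures. That leaves three questions open. How high is the barrier at each level? What does the reaction energy come to? And how far do the barriers of the single points lie from the barrier of the geometry's own level?

One convention for all that comes: energies are given in electronic energy at B3LYP-D3(BJ)/def2-SVP in the gas phase and a barrier is counted from the separated molecules, unless something else is named. For the step in front of you, the calculation gives a barrier that comes to 3.4 kcal/mol in electronic energy above the separated molecules at B3LYP-D3(BJ)/def2-SVP in the gas phase. The first single point yields a barrier that comes to 7.8 kcal/mol in electronic energy above the separated molecules at M06-2X/6-31G(d)//B3LYP-D3(BJ)/def2-SVP in the gas phase. The second single point yields a barrier that comes to 12.1 kcal/mol in electronic energy above the separated molecules at ωB97M-V/def2-TZVP//B3LYP-D3(BJ)/def2-SVP in the gas phase.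

Now turn to the two ends of the step, the amine borane and imine on one side and the two products on the other. What separates them? On the geometry's own level you get a -33.6 kcal/mol reaction energy in electronic energy between the separate, relaxed molecules of the two sides at B3LYP-D3(BJ)/def2-SVP in the gas phase. The first single point returns a -33.7 kcal/mol reaction energy in electronic energy between the separate, relaxed molecules of the two sides at M06-2X/6-31G(d)//B3LYP-D3(BJ)/def2-SVP in the gas phase. The second returns a -33.1 kcal/mol reaction energy in electronic energy between the separate, relaxed molecules of the two sides at ωB97M-V/def2-TZVP//B3LYP-D3(BJ)/def2-SVP in the gas phase.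

Back to the saddle point, then, and to the size of the shifts, taking the levels in the same order. For the first single point, set against B3LYP-D3(BJ)/def2-SVP, M06-2X/6-31G(d)//B3LYP-D3(BJ)/def2-SVP raises the barrier, counted from the separated molecules, by 4.4 kcal/mol; both barriers are in electronic energy in the gas phase. And for the second, set against B3LYP-D3(BJ)/def2-SVP, ωB97M-V/def2-TZVP//B3LYP-D3(BJ)/def2-SVP raises the barrier, counted from the separated molecules, by 8.7 kcal/mol; both barriers are in electronic energy in the gas phase.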